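`C[C@@H:9]1[S:8][CH:7]=[C:6]1c1cccnc1`

A methyl group and one hydrogen sit on C9, one hydrogen sits on C7, and a pyridine ring sits on C6 in the reaction `C[C@@H:9]1[S:8][CH:7]=[C:6]1c1cccnc1>>C/[CH:9]=[C:6](\c1cccnc1)[CH:7]=[S:8]`. As drawn, from left to right, this step is a four-electron ring opening of a 2H-thiete. The reactant `C[C@@H:9]1[S:8][CH:7]=[C:6]1c1cccnc1` holds a four-membered ring of C9, S8, C7 and C6, with sulfur as its one heteroatom and C7 doubly bonded to C6. C9 is a stereocentre, bonded to S8 and C6 within the ring. The pyridine ring is attached through a carbon that is one atom removed from its nitrogen. S8-C9 breaks, which opens the four-membered ring. C7-C6 drops to a single bond, while S8-C7 rises to a double bond and C6-C9 rises to a double bond. The product `C/[CH:9]=[C:6](/[CH:7]=[S:8])c1cccnc1` is an open chain with two new double bonds: C7 now bears a terminal sulfur as a thioaldehyde group, and C9 is an alkene carbon, drawn with its methyl group on the same side of C6-C9 as the pyridine ring. Barriers from the reactant at its lowest located minimum, in electronic energy, in the gas phase, on geometries optimised at B3LYP-D3(BJ)/def2-SVP. This step's barrier is 27.9 kcal/mol at M06-2X/def2-TZVP and 27.8 kcal/mol at ωB97M-V/def2-TZVP: it moves by -0.1 kcal/mol. Computed alike, 106 steps of its class show a median move of 0.0 kcal/mol; the middle eight tenths reach from -0.2 kcal/mol to +0.6 kcal/mol: this step lies inside that span. The class's median move, 0.0 kcal/mol, is slight, and the allowance is what counts; what carries over to a next step computed alike is the barrier at M06-2X/def2-TZVP plus the class's median, with an allowance of 0.6 kcal/mol, as an estimate of the barrier at ωB97M-V/def2-TZVP: eight of ten or more of the counted steps lay inside. With nothing added this step's barriers at M06-2X/def2-TZVP and at ωB97M-V/def2-TZVP lie 0.1 kcal/mol apart; after the median is added the sum, 27.9 kcal/mol, stands 0.1 kcal/mol away, within the allowance. This step is itself among the 106 steps counted.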